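For the step `C1N2C[C@H](NC(c3cn4cc[c:8]([Cl:6])cc4c3)=O)C(CC2)C1.c1c[c:4]([O-:2])ccc1>>c1c[c:8]([O:2][c:4]2ccccc2)cc2cc(cn12)C(N[C@H]1CN2CCC1CC2)=O.[Cl-:6]`, how high does the barrier lie, and how long are C8-O2 and C8-Cl6 at the saddle?

The forecaster thought that C8 looked like the activated position of a pyridinium ring. It reasoned that the bridgehead nitrogen was not cationic and that its lone pair should make the ring electron rich. The forecaster expected poor stabilisation of the negative charge after attack at C8. It judged that the amide on the five-membered ring could help only weakly. The forecaster judged a stable addition intermediate unlikely. It expected a single displacement with one transition state. The forecaster thought that phenoxide was a delocalised and fairly weak nucleophile. It argued that bringing two partners together should cost free energy. The forecaster concluded that the barrier from the isolated molecules should reflect the weak nucleophile, the poor ring and that cost. It reasoned that an unactivated ring should call for a fairly late and tight transition state. The forecaster pictured C8-O2 only moderately longer than the final bond and C8-Cl6 clearly stretched from its reactant length.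

The drawing shows an attack of an anionic nucleophile on a halogen-bearing aromatic carbon. Two bonds change as drawn: C8-O2 forms and C8-Cl6 breaks. In the reactants C8 carries Cl6; in the products C8 carries O2 and Cl6 stands alone as chloride.

Both geometries and energies are those of the neural network potential OrbMol v2. Barriers start from the separate molecules, in gas-phase free energy (low modes after Grimme, 1 atm and 298 K), unless noted. Comparing the two sides gives a reaction energy of -13.9 kcal/mol between the separated, relaxed molecules of both sides. The step itself has a barrier of 16.3 kcal/mol. The blind guess of 25.0 kcal/mol for the barrier was 8.7 kcal/mol too high. The path began from a single starting conformer.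

GFN2-xTB provided the Wiberg bond orders and the charges. The bond C4-O2 is drawn single on both sides. What do the bonds look like at the saddle point? The saddle point shows C8-O2 with a bond order of 0.61 at the saddle, C8-Cl6 with a bond order of 0.82 and C4-O2 with a bond order of 1.13. As drawn, the phenoxide carries the negative charge and the substrate carries none. The phenoxide has given up charge at the saddle point, and the substrate has taken up charge at the transition state.

Now the lengths. The substrate has C8-Cl6 at 1.74 Å at the path's start, and the product has C8-O2 at 1.38 Å at the product end. The computed saddle point has C8-O2 at 1.66 Å in the transition structure. The guess of 1.80 Å for C8-O2 was 0.14 Å too long. The other changing bond appears as C8-Cl6 measuring 1.84 Å at the saddle point. The forecast of 2.12 Å for C8-Cl6 was 0.28 Å too long. The potential was trained to match ωB97M-V in def2-TZVPD. To match DFT on similar steps, the energy of the saddle point was lowered by three tenths of a kcal/mol.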